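Which bonds go when this ring gives up carbon dioxide, and what is left behind?

Start with what sits on the atoms of the ring in `CC(C)(C)[C:9]1=[CH:6][C@H:3](C)[C:7](=O)[O:5][CH2:2]1`: C9 carries a tert-butyl group, C3 a methyl group and a hydrogen, C2 two hydrogens, C6 one hydrogen, and C7 a carbonyl oxygen. The step as drawn is `CC(C)(C)[C:9]1=[CH:6][C@H:3](C)[C:7](=O)[O:5][CH2:2]1>>CC(C)(C)[C:9](/[CH:6]=[CH:3]\C)=[CH2:2].O=[C:7]=[O:5]`. The step drawn here, read from left to right, is a retro-hetero-Diels-Alder loss of carbon dioxide from a 3,6-dihydro-2-pyranone to a diene.

The reactant is a cyclic ester: C7 is the ester carbon, bonded to the ring oxygen O5, and O5 is bonded to the methylene carbon C2. C9 and C6 share the ring's one carbon-carbon double bond, and C3 is a stereocentre as drawn. Two ring bonds are gone on the product side: C3-C7 breaks and C2-O5 breaks. The carbon dioxide `O=[C:7]=[O:5]` holds C7, O5 and the carbonyl oxygen, and O5-C7 rises to a double bond. The other product is the open-chain diene `[CH2:2]=[C:9](/[CH:6]=[CH:3]\C)C(C)(C)C`. In it C3-C6 rises to a double bond, C9-C2 rises to a double bond, and C6-C9 drops to a single bond. C2 is a methylene end there, and C3 is a stereocentre no longer, with C9 and the methyl group drawn cis across C3-C6.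

One set of geometries, optimised at B3LYP-D3(BJ)/def2-SVP, serves both levels; the energies are electronic, in the gas phase; a reaction energy is the difference between the separate, relaxed molecules of the two sides. For this step the calculation gives a reaction energy of -0.1 kcal/mol at B3LYP/def2-SVP and of 4.5 kcal/mol at B3LYP-D3(BJ)/def2-SVP; the shift is +4.6 kcal/mol; the reaction energy's sign turns between the two levels. For this class (492 counted steps), shifts run from +3.6 kcal/mol to +5.9 kcal/mol in eight cases of ten, with a median of +4.3 kcal/mol; this step is among those counted and lies inside that span. With a further step of this class in hand, the class's rule gives that step's reaction energy at B3LYP-D3(BJ)/def2-SVP as the one at B3LYP/def2-SVP plus 4.3 kcal/mol, with a margin of 1.6 kcal/mol, that span's farthest reach from its median; such a margin covers the move from one level to the other and says nothing of the error left at the second. For this step the rule yields -0.1 kcal/mol plus 4.3 kcal/mol, that is 4.2 kcal/mol; at B3LYP-D3(BJ)/def2-SVP the calculation gives 4.5 kcal/mol; the two values lie 0.3 kcal/mol apart, inside the margin.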